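In `CC(C)/[CH:4]=[S+:9]/[O-:2].Fc1cccc([CH:6]=[CH2:3])c1>>CC(C)[C@@H:4]1[S:9][O:2][CH2:3][C@@H:6]1c1cccc(F)c1`, the isopropyl group sits on C4, a carbon that also carries one hydrogen and is double-bonded to sulfur S9. S9 carries oxygen O2, and the drawing places a formal positive charge on S9 and a formal negative charge on O2. The three atoms C4, S9 and O2 form a chain, and its two ends are the atoms that take up new bonds. The second partner, `[CH2:3]=[CH:6]c1cccc(F)c1`, is a terminal alkene. C3 is its methylene end, with two hydrogens and no other group, while C6 carries one hydrogen and a benzene ring. On that ring a fluorine atom stands meta to the alkene, so the fluorine sits on a ring carbon and on neither reacting atom. The substituents therefore lie on C4 and C6, one on each partner, and the drawn product joins these two carbons: C4-C6 forms. O2-C3 forms at the other end, which places oxygen on the methylene carbon. With these two new bonds the chain and the alkene close into the five-membered ring of the drawn product, running C4, S9, O2, C3, C6 and back to C4. C4-S9 drops to a single bond, and C6-C3 drops to a single bond. In the product sulfur is joined by single bonds to C4 and O2, and the drawing shows no formal charges. The isopropyl group stays on C4 and the fluorinated benzene ring on C6, so these two neighbouring ring carbons are the stereocentres of the product, each drawn with a defined configuration. The reaction is written as one step through one saddle point. That saddle point is endo, and at it the reacting atoms form a ring of five atoms.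

No structure was relaxed in a solvent: each number there rests on single points at the gas-phase geometries and is set against the gas phase; energies are electronic, at B3LYP-D3(BJ)/def2-SVP, the barrier counted from the complex of the two partners; 0.5 kcal/mol or less counts as about the same. For this ring closure the calculation gives a barrier of 15.7 kcal/mol in the gas phase. In the conductor-like model acetonitrile raises the barrier by 0.5 kcal/mol and toluene raises it by 0.2 kcal/mol: both count as about the same as in the gas phase. In SMD acetonitrile lowers the barrier by 0.2 kcal/mol and toluene lowers it by 0.2 kcal/mol: both count as about the same as in the gas phase. The two continuum models part most for acetonitrile: SMD gives a barrier 0.7 kcal/mol lower than the conductor-like model. By charge is meant the IAO charge. The labelled atoms are the isopropyl-bearing carbon C4, the sulfur S9, the oxygen O2, the methylene carbon C3 and the ring-bearing carbon C6; at them C4-C6 and O2-C3 form, and C4-S9 and C6-C3 drop to single bonds. At the transition state the labelled atoms bear 0.54 e less charge, signs aside, than at the reactant end of the path. In every 100 steps computed alike whose labelled atoms bear over 0.10 e less charge, signs aside, at the transition state, acetonitrile in the conductor-like model lowers the barrier in 31, raises it in 34 and leaves it about the same in 35: this step belongs to the 35 with about the same barrier; in SMD acetonitrile leaves this step's barrier about the same. Oxidised sulfur needs a larger basis than def2-SVP. On the same geometries the more reliable ωB97M-V/def2-TZVP gives this step a gas-phase barrier of 23.9 kcal/mol.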